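In `NC[NH:8][O:3][CH2:2]O>>NC[N@@H+:8]([O-:3])[CH2:2]O`, C2-N8 forms. In the same step, C2-O3 breaks. A class here gathers steps in which the same bonds change; in this step a carbon-nitrogen bond forms and a carbon-oxygen bond breaks; its fellow members are steps that start from one molecule, from two public data sets, recomputed here. Membership goes by the changing bonds and by which of them share an atom, not by what else the molecule bears; the largest member has 10 non-hydrogen atoms. The reactant `NC[NH:8][O:3][CH2:2]O` is an open chain of six non-hydrogen atoms. Read from one end, it runs from a terminal amino group through a methylene carbon to N8, on to O3, on to the methylene carbon C2, and ends in a hydroxyl group. N8 bears one hydrogen and has two neighbours in the chain, with no formal charge. O3 links N8 to C2 and has no formal charge. C2 bears two hydrogens, the hydroxyl group and O3. The three reacting atoms stand in the row N8, O3, C2, and C2 is separated from N8 by O3 alone. The hydroxymethyl group, which is C2 with its hydroxyl, is attached to O3 in the reactant and to N8 in the product `NC[N@@H+:8]([O-:3])[CH2:2]O`. New in that product are four substituents on N8, namely the aminomethyl carbon, its hydrogen, O3 and C2, with a formal positive charge on N8 and a drawn configuration at that centre. O3 is now a terminal oxygen bonded to N8 alone and bears a formal negative charge. The two formal charges stand on adjacent atoms, and the molecule as a whole is neutral. The two barriers told here count from the minimum at the reactant end of the path; in this class one molecule passes through the saddle point; all at B3LYP-D3(BJ)/def2-SVP in the gas phase, the geometries and harmonic frequencies too. At absolute zero the vibrations still hold energy, the zero-point energy; its change up to the saddle point corrects the electronic barrier. In electronic energy the barrier is 71.6 kcal/mol, with zero-point energy 69.7 kcal/mol: this step's correction comes to -1.9 kcal/mol. Four in five of 111 counted steps of the class show a correction from -2.2 kcal/mol to -1.4 kcal/mol, median -1.9 kcal/mol; this step's correction lies inside that range. A margin of 0.5 kcal/mol around the electronic barrier less 1.9 kcal/mol took in at least four in five of these steps: keep it for a further step. On this step the rule predicts 69.7 kcal/mol, the calculation finds 69.7 kcal/mol, 0.0 kcal/mol away, inside the margin.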